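`N[O:4][C:5](=O)[C:7]#[CH:8]`

Three groups stand next to one another in this reactant, an ester of propiolic acid with hydroxylamine: an amino group on the oxygen O4, a carbonyl at C5, and an alkyne C7-C8 with a hydrogen at its end: `N[O:4][C:5](=O)[C:7]#[CH:8]>>N[O:4][CH:8]=[C:7]=[C:5]=O`.

What changes in this step is this: a carbon-oxygen bond forms, a carbon-oxygen bond breaks, a carbon-carbon single bond becomes a double bond and a carbon-carbon triple bond becomes a double bond; the class of this step holds steps that start from one molecule, taken from two public data sets and computed anew, that share one pattern of such changes with it. The sorting looks at the changing bonds and at which of them share an atom, at nothing beyond in the molecule; the members hold up to 8 non-hydrogen atoms.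

O4 is the ester's single-bonded oxygen; it carries the amino group on one side and is tied to the carbonyl carbon C5 on the other. C5 bears the carbonyl oxygen and links O4 to the alkyne. C7, the inner alkyne carbon, bears no hydrogen and has C5 as its one other neighbour. C8, the outer alkyne carbon, bears one hydrogen. The O4-C8 bond forms and the C5-O4 bond breaks. C7-C8 drops from a triple to a double bond, and C5-C7 rises to a double bond. At the saddle point the reacting atoms O4, C5, C7 and C8 form a ring of four atoms. What is new in the product is a chain of three carbons joined by double bonds and ending in the carbonyl oxygen, a ketene, with C8 bearing its hydrogen and the aminooxy group.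

Both barriers are electronic energies in the gas phase, counted from the minimum at the reactant end of the path, on geometries from B3LYP-D3(BJ)/def2-SVP. From M06-2X/def2-TZVP to ωB97M-V/def2-TZVP this step's barrier goes from 70.7 kcal/mol to 67.9 kcal/mol: by -2.8 kcal/mol. Among the 34 steps of its class computed alike the median move is -5.3 kcal/mol; between -6.0 kcal/mol and -4.7 kcal/mol lie eight of ten: this step lies over the upper end of that span. The barrier at ωB97M-V/def2-TZVP of a next step computed alike is estimated by its barrier at M06-2X/def2-TZVP with the class's median added, give or take 0.7 kcal/mol: the sum lay that near in eight of ten or more of the steps counted. If nothing is added, this step's barrier at M06-2X/def2-TZVP is 2.8 kcal/mol off the one at ωB97M-V/def2-TZVP; adding the median gives 65.4 kcal/mol and leaves 2.5 kcal/mol: outside the allowance. This step belongs to the 34 steps counted.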